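`CC(=O)C[c:6]1[n:5][n:7][n:4](C)[n:1]1`

Two groups sit on the reacting atoms of this tetrazole. C6, the ring carbon, bears a methylene joined to a ketone carbonyl with its terminal methyl group, and N4 carries a methyl group of its own. N1 stands between C6 and N4, while N5 and N7 are bonded to one another, with N5 on C6 and N7 on N4. The reaction as drawn is `CC(=O)C[c:6]1[n:5][n:7][n:4](C)[n:1]1>>CC(=O)C[C:6]#[N+:1][N-:4]C.[N:5]#[N:7]`. The step drawn here, read from left to right, is a loss of dinitrogen from a 2,5-disubstituted tetrazole to a nitrile imine.

Reading the two sides against each other, C6-N5 and N4-N7 break, and the pair N5 and N7 departs as dinitrogen. On the product side C6-N1 is drawn as a triple bond, with the formal positive charge on N1 and the formal negative charge on N4, and N7-N5 is the triple bond of the departing molecule. The ketone and the methyl group are drawn unchanged on both sides.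

How high does the saddle point between these structures stand above the reactant? And how much of the answer belongs to the molecule, how much to the level chosen for the energy?

To fix the terms, what follows is electronic energy at ωB97M-V/def2-TZVP on geometries from B3LYP-D3(BJ)/def2-SVP in the gas phase wherever nothing else is named, with each barrier counted from the reactant at its lowest located minimum. The saddle point of this step has a barrier in electronic energy above the reactant at its lowest located minimum at ωB97M-V/def2-TZVP//B3LYP-D3(BJ)/def2-SVP in the gas phase that comes to 51.5 kcal/mol.

That is one correct figure for the barrier, and the same saddle point carries others. The structures stay fixed from here on, and only the method that evaluates their energy changes. Side by side, the barrier in electronic energy above the reactant at its lowest located minimum in the gas phase, always with the saddle point and the minima on both sides as optimised at B3LYP-D3(BJ)/def2-SVP, comes to 44.2 kcal/mol at B3LYP-D3(BJ)/def2-SVP, 43.5 kcal/mol at B3LYP/6-31G(d), 50.8 kcal/mol at M06-2X/def2-TZVP, 55.2 kcal/mol at ωB97X-D/def2-SVP and 51.5 kcal/mol at ωB97M-V/def2-TZVP.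

Three of the other levels can each be held against the one that supplied the geometries. In electronic energy in the gas phase, the change from B3LYP-D3(BJ)/def2-SVP to B3LYP/6-31G(d)//B3LYP-D3(BJ)/def2-SVP moves the barrier, counted from the reactant at its lowest located minimum, by 0.7 kcal/mol, which counts as about the same. The next comparison takes another functional and basis set on the identical structures. In electronic energy in the gas phase, the change from B3LYP-D3(BJ)/def2-SVP to M06-2X/def2-TZVP//B3LYP-D3(BJ)/def2-SVP raises the barrier, counted from the reactant at its lowest located minimum, by 6.6 kcal/mol. The third comparison again leaves the atoms where they were. In electronic energy in the gas phase, the change from B3LYP-D3(BJ)/def2-SVP to ωB97X-D/def2-SVP//B3LYP-D3(BJ)/def2-SVP raises the barrier, counted from the reactant at its lowest located minimum, by 11.0 kcal/mol.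

What remains is where the step leads, to the two products as drawn, `C[N-][N+]#CCC(C)=O` and `N#N`. The step has a reaction energy of 26.3 kcal/mol in electronic energy between the minima at the two ends of the path at ωB97M-V/def2-TZVP//B3LYP-D3(BJ)/def2-SVP in the gas phase. It also has a reaction energy of 24.5 kcal/mol in electronic energy between the minima at the two ends of the path at B3LYP-D3(BJ)/def2-SVP in the gas phase.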